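Notes on one step, starting from the drawing: `CS(=O)(=O)/[CH:4]=[CH:2]/[CH:7]=[CH2:6].C[C:8](C)=[CH:3][N+](=O)[O-]>>CS(=O)(=O)[C@H:4]1[CH:2]=[CH:7][CH2:6][C@H:3]([N+](=O)[O-])[C:8]1(C)C`. C4 carries the methylsulfonyl group and stands at one end of the chain C4, C2, C7, C6. C6 is a bare methylene end. In the other molecule C3 carries the nitro group, and C8 carries two methyl groups. C6-C3 forms and C4-C8 forms, so a six-membered ring closes. C7-C2 rises to a double bond. C6-C7 drops to a single bond, C2-C4 drops to a single bond and C3-C8 drops to a single bond. The step drawn here, read from left to right, is a Diels-Alder reaction. The saddle point of this path is exo, with nitro as the reference group, and its reacting atoms form a ring of six atoms.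

From these structures the forecaster expected an unfavourable pairing. The forecaster reasoned that the sulfonyl group would make the diene a poor donor. It reasoned that the nitro group would make the other molecule electron-poor too and that the two should interact only weakly. The forecaster also expected the C4-C8 bond to be hard to form, with two methyl groups on one carbon and the sulfonyl group on the other. It concluded that the barrier should sit well above that of a plain diene with a nitroalkene. The forecaster expected the exchange of two double bonds for two new single bonds to be strongly favourable. It reasoned that the lost conjugation of the nitro and sulfonyl groups would trim that gain. It expected the quaternary centre beside the sulfonyl-bearing carbon to trim it further.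

Now the energies: unless something else is named, barriers are counted from the separated molecules and given in electronic energy, in the gas phase, at ωB97M-V/def2-TZVP//B3LYP-D3(BJ)/def2-SVP. The calculation gives a 20.5 kcal/mol barrier at ωB97M-V/def2-TZVP//B3LYP-D3(BJ)/def2-SVP in the gas phase, in electronic energy, above the separated molecules. The blind forecast of 30.0 kcal/mol for the barrier in electronic energy above the separated molecules at ωB97M-V/def2-TZVP//B3LYP-D3(BJ)/def2-SVP in the gas phase was 9.5 kcal/mol too high.

Two partners offer two zeros for the count: the separated molecules, or the complex that they form. Taking the complex as the zero, the saddle point stands at a 28.1 kcal/mol barrier at ωB97M-V/def2-TZVP//B3LYP-D3(BJ)/def2-SVP in the gas phase, in electronic energy, above the complex of the two partners. Counted from the complex of the two partners the barrier in electronic energy at B3LYP-D3(BJ)/def2-SVP in the gas phase is 13.6 kcal/mol higher than counted from the separated molecules. The depth of the complex is no sharp number here: in a double-zeta basis close partners borrow each other's basis functions, and that lowers both the complex and the transition state by a few kcal/mol against the separated molecules.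

Next question: same geometries, other levels. The barrier in electronic energy above the separated molecules in the gas phase, always with the saddle point and the minima on both sides as optimised at B3LYP-D3(BJ)/def2-SVP, comes to 10.7 kcal/mol at B3LYP-D3(BJ)/def2-SVP, 27.8 kcal/mol at B3LYP/6-31G(d), 19.9 kcal/mol at M06-2X/def2-TZVP, 9.7 kcal/mol at PBE0-D3(BJ)/def2-SVP and 20.5 kcal/mol at ωB97M-V/def2-TZVP. Against the geometry's own level, going from B3LYP-D3(BJ)/def2-SVP to B3LYP/6-31G(d)//B3LYP-D3(BJ)/def2-SVP, in electronic energy in the gas phase, raises the barrier, counted from the separated molecules, by 17.1 kcal/mol. Likewise, going from B3LYP-D3(BJ)/def2-SVP to M06-2X/def2-TZVP//B3LYP-D3(BJ)/def2-SVP, in electronic energy in the gas phase, raises the barrier, counted from the separated molecules, by 9.2 kcal/mol.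

Solvent comes at the end of this list. The barrier, counted from the separated molecules, rises by 3.2 kcal/mol on the way from the gas phase into a conductor-like polarizable continuum model of acetonitrile, at B3LYP-D3(BJ)/def2-SVP, in electronic energy, and the barrier, counted from the separated molecules, rises by 3.0 kcal/mol on the way from the gas phase into the SMD (solvation model based on density) continuum model of acetonitrile, at B3LYP-D3(BJ)/def2-SVP, in electronic energy. In the other solvent, the barrier, counted from the separated molecules, rises by 1.8 kcal/mol on the way from the gas phase into a conductor-like polarizable continuum model of toluene, at B3LYP-D3(BJ)/def2-SVP, in electronic energy, and the barrier, counted from the separated molecules, rises by 2.4 kcal/mol on the way from the gas phase into the SMD (solvation model based on density) continuum model of toluene, at B3LYP-D3(BJ)/def2-SVP, in electronic energy.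

What remains is where the step leads. The path shows a reaction energy of -37.6 kcal/mol at ωB97M-V/def2-TZVP//B3LYP-D3(BJ)/def2-SVP in the gas phase, in electronic energy, between the minima at the two ends of the path. It also shows a reaction energy of -33.2 kcal/mol at B3LYP-D3(BJ)/def2-SVP in the gas phase, in electronic energy, between the minima at the two ends of the path. The step has a reaction energy of -46.0 kcal/mol at ωB97M-V/def2-TZVP//B3LYP-D3(BJ)/def2-SVP in the gas phase, in electronic energy, between the separate, relaxed molecules of the two sides. The blind forecast of -28.0 kcal/mol for the reaction energy in electronic energy between the separate, relaxed molecules of the two sides at ωB97M-V/def2-TZVP//B3LYP-D3(BJ)/def2-SVP in the gas phase was 18.0 kcal/mol too high.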